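The cyclobutyl member: `C1CC([C:8]#[N+:7][S-:4])C1.CS[CH:2]=[CH2:1]>>CS[C@@H:2]1[S:4][N:7]=[C:8](C2CCC2)[CH2:1]1`

The hydrogen member: `[CH:8]#[N+:7][S-:4].CS[CH:2]=[CH2:1]>>CS[C@@H:2]1[S:4][N:7]=[CH:8][CH2:1]1`

One class holds both reactions shown: taken from left to right as drawn, either one is a 1,3-dipolar cycloaddition of a nitrile sulfide to an alkene.

The cyclobutyl member and the hydrogen member share one alkene on the left-hand side, with C1 as its methylene end and a methylsulfanyl group on C2. Its partner in each case is a nitrile sulfide, in which C8 is triply bonded to N7, and N7, with a formal positive charge, is bonded to S4, with a formal negative charge. The right-hand side of each reaction is a single molecule containing a five-membered ring of C1, C2, S4, N7 and C8, and it carries neither formal charge. Two bonds form in both reactions: C8-C1 and S4-C2. No link between two atoms is gone as drawn, but two bonds lose multiplicity. C1-C2 drops to a single bond, and C8-N7, drawn triple on the left-hand side, is drawn double on the right-hand side. The one group that is changed is the substituent on C8: a hydrogen atom in the hydrogen member, and in the cyclobutyl member a four-membered carbon ring attached through one of its ring atoms. On both sides this group stands directly on C8, an atom whose bonds change.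

The four numbers rest on the structures optimised at B3LYP-D3(BJ)/def2-SVP; both reaction energies are defined alike: the difference between the separate, relaxed molecules of the two sides, with the left-hand side subtracted; which member has the lower, that is the more negative, reaction energy is said only for differences above 1.0 kcal/mol; only the level changes; the reaction energies stay electronic and in the gas phase.

At M06-2X/def2-TZVP, -45.6 kcal/mol is computed as the reaction energy of the cyclobutyl member, -49.7 kcal/mol as that of the hydrogen member, so that the hydrogen member lies 4.1 kcal/mol lower.

The cyclobutyl member has a reaction energy of -51.7 kcal/mol at ωB97M-V/def2-TZVP, the hydrogen member one of -54.5 kcal/mol: a difference of 2.8 kcal/mol, and the hydrogen member lies lower.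

The hydrogen member's reaction energy less the cyclobutyl member's equals the energy of an exchange on paper, in which the hydrogen member's reaction runs forwards and the cyclobutyl member's backwards.

The shifts from M06-2X/def2-TZVP to ωB97M-V/def2-TZVP are -6.1 kcal/mol (the cyclobutyl member) and -4.8 kcal/mol (the hydrogen member); the difference was -4.1 kcal/mol and becomes -2.8 kcal/mol: a change of 1.3 kcal/mol.

Within the class (1,143 counted pairs from 638 reactions), a pair's difference changes by a median of 0.4 kcal/mol, against 6.0 kcal/mol for a reaction energy alone, both as sizes; in eight pairs out of ten the change is 0.8 kcal/mol or less; a lower member is named at M06-2X/def2-TZVP in 896 pairs; at ωB97M-V/def2-TZVP that member stays lower in 829, gives way in none, and the call is too close in 67; this pair was itself counted for the class.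

For a pair of the class that was not counted, no correction is applied: the difference at M06-2X/def2-TZVP is taken over at ωB97M-V/def2-TZVP, and eight times out of ten that misses by 0.8 kcal/mol or less; the ranking is kept in 829 of 896 ranked pairs; one reaction energy alone shifts by 6.0 kcal/mol in the median, at least double the 0.4 kcal/mol of a difference; the counts compare one setting with the other and give no verdict on either level.

Carried over unchanged, this pair's difference would be off by 1.3 kcal/mol, outside the 0.8 kcal/mol allowed; at M06-2X/def2-TZVP as at ωB97M-V/def2-TZVP, the lower reaction energy belongs to the hydrogen member.

How often such an estimate holds was counted on some computed cases of the class; for further cases it may hold less often.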